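Which bonds change in `CC[C:1](=[O:4])/[C:8](OC(=O)OC)=[C:7](/C)[O:3][SiH3:2]>>CC/[C:1]([O:4][SiH3:2])=[C:8](\OC(=O)OC)[C:7](C)=[O:3]`, and what does each reacting atom bear on either side?

O4-Si2 has to be made and O3-Si2 has to be broken. The step drawn here, read from left to right, is a 1,5-shift of a silyl group between the two oxygens of a silyl enol ether of a 1,3-dicarbonyl compound.

Let us go through the left-hand molecule atom by atom. C1 is a ketone carbon: it bears an ethyl group, a double bond to O4 and a single bond to C8. C8 is the middle carbon of a chain of three carbons. It bears a methyl carbonate group through that group's oxygen, and it has a double bond to C7. C7 bears a methyl group and O3, and O3 carries the silyl group, whose silicon, Si2, has three hydrogens. The two oxygens O3 and O4 therefore stand at the two ends of the same open chain, linked through C7, C8 and C1, and the molecule as drawn has no ring.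

Four further bonds change their order. C1-C8 rises to a double bond, and C7-O3 rises to a double bond. O4-C1 drops to a single bond, and C8-C7 drops to a single bond.

What is new on the right is this: O4 now bears the silyl group, C1 bears the ethyl group and O4 on a carbon-carbon double bond to C8, and C7 is a ketone carbon with O3 as its carbonyl oxygen. The ethyl, methyl and methyl carbonate groups stay on the atoms that bore them on the left.

Gas phase, electronic energies, barriers from the reactant at its lowest located minimum; the geometries come from B3LYP-D3(BJ)/def2-SVP. From M06-2X/def2-TZVP to ωB97M-V/def2-TZVP this step's barrier goes from 7.0 kcal/mol to 5.9 kcal/mol: by -1.1 kcal/mol. The class's own record, 96 steps computed alike: a median move of -1.3 kcal/mol, eight of ten from -1.8 kcal/mol to -0.6 kcal/mol: this step lies inside that span. What to allow for on a next step of this class computed alike: 0.7 kcal/mol around the barrier at M06-2X/def2-TZVP with the class's median added, as in eight of ten or more of these steps. For this step too the sum came within the allowance: 5.7 kcal/mol, 0.2 kcal/mol from its barrier at ωB97M-V/def2-TZVP; taken as it is, the barrier at M06-2X/def2-TZVP misses that at ωB97M-V/def2-TZVP by 1.1 kcal/mol; this step is one of the 96 steps counted.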